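The question is how high the barrier is for the ring closure between `[NH:7]=[NH+:2][NH-:5]` and `[CH2:9]=[CH:3]OC`, and which ways of counting change that number.

In `[CH2:9]=[CH:3]OC` the methoxy group sits on C3, and the neighbouring C9 is a methylene end joined to C3 by the double bond. In `[NH:7]=[NH+:2][NH-:5]` three nitrogens form a chain, each carrying one hydrogen. N7 is double-bonded to N2, which bears the positive charge, and N5 at the other end bears the negative charge. The new bonds are N7-C9 and N5-C3, and they close a ring of five atoms: C3, N5, N2, N7 and C9. N7-N2 drops to a single bond, and C9-C3 drops to a single bond.

The forecaster reasoned that this nitrogen chain was a high-energy species with no substituents to spread its charge. It reasoned that little distortion would be needed to reach the transition state, and it thought the polarized second partner would help as well. The forecaster expected both points to ease the barrier. It reasoned that two new single bonds would replace one carbon-carbon and one nitrogen-nitrogen pi bond. It expected the step to run downhill, since the charge-separated chain would become a neutral saturated ring.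

Now to the energies: unless something else is named, an energy here is an electronic energy at ωB97M-V/def2-TZVP on geometries from B3LYP-D3(BJ)/def2-SVP in the gas phase, and a barrier is counted from the separated molecules. The calculation gives a barrier of 18.0 kcal/mol in electronic energy above the separated molecules at ωB97M-V/def2-TZVP//B3LYP-D3(BJ)/def2-SVP in the gas phase. Concerning this barrier, the blind forecast of 12.0 kcal/mol for the barrier in electronic energy above the separated molecules at ωB97M-V/def2-TZVP//B3LYP-D3(BJ)/def2-SVP in the gas phase was 6.0 kcal/mol too low. The whole step comes with a reaction energy of -38.4 kcal/mol in electronic energy between the separate, relaxed molecules of the two sides at ωB97M-V/def2-TZVP//B3LYP-D3(BJ)/def2-SVP in the gas phase. The blind forecast of -50.0 kcal/mol for the reaction energy in electronic energy between the separate, relaxed molecules of the two sides at ωB97M-V/def2-TZVP//B3LYP-D3(BJ)/def2-SVP in the gas phase was 11.6 kcal/mol too low.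

A second starting point gives a barrier of 21.0 kcal/mol in electronic energy above the complex of the two partners at ωB97M-V/def2-TZVP//B3LYP-D3(BJ)/def2-SVP in the gas phase. The gap between the two zeros has its own number. Counted from the complex of the two partners the barrier in electronic energy at B3LYP-D3(BJ)/def2-SVP in the gas phase is 4.9 kcal/mol higher than counted from the separated molecules. The depth of the complex is no sharp number here: in a double-zeta basis close partners borrow each other's basis functions, and that lowers both the complex and the transition state by a few kcal/mol against the separated molecules.

Now the level of theory. Keeping the structures of the saddle point and of the minima on both sides as B3LYP-D3(BJ)/def2-SVP gave them, the barrier in electronic energy above the separated molecules in the gas phase is 13.8 kcal/mol at B3LYP-D3(BJ)/def2-SVP, 13.1 kcal/mol at B3LYP-D3(BJ)/6-31G(d), 18.2 kcal/mol at M06-2X/def2-TZVP, 15.5 kcal/mol at PBE0-D3(BJ)/def2-TZVP and 18.0 kcal/mol at ωB97M-V/def2-TZVP. Each of these can also be set against the level of the geometries. With the same functional and another basis, set against B3LYP-D3(BJ)/def2-SVP, B3LYP-D3(BJ)/6-31G(d)//B3LYP-D3(BJ)/def2-SVP moves the barrier, counted from the separated molecules, by 0.7 kcal/mol, which counts as about the same, both in electronic energy in the gas phase. With a change of both functional and basis, set against B3LYP-D3(BJ)/def2-SVP, M06-2X/def2-TZVP//B3LYP-D3(BJ)/def2-SVP raises the barrier, counted from the separated molecules, by 4.4 kcal/mol, both in electronic energy in the gas phase. In the second such case, set against B3LYP-D3(BJ)/def2-SVP, PBE0-D3(BJ)/def2-TZVP//B3LYP-D3(BJ)/def2-SVP raises the barrier, counted from the separated molecules, by 1.7 kcal/mol, both in electronic energy in the gas phase.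

Last comes the medium, with two solvents and two continuum models for each. Going from the gas phase to a conductor-like polarizable continuum model of acetonitrile at B3LYP-D3(BJ)/def2-SVP, in electronic energy, raises the barrier, counted from the separated molecules, by 3.1 kcal/mol. With the other model of that solvent, going from the gas phase to the SMD (solvation model based on density) continuum model of acetonitrile at B3LYP-D3(BJ)/def2-SVP, in electronic energy, raises the barrier, counted from the separated molecules, by 1.7 kcal/mol. For the second solvent, going from the gas phase to a conductor-like polarizable continuum model of toluene at B3LYP-D3(BJ)/def2-SVP, in electronic energy, raises the barrier, counted from the separated molecules, by 1.7 kcal/mol. With its other model, going from the gas phase to the SMD (solvation model based on density) continuum model of toluene at B3LYP-D3(BJ)/def2-SVP, in electronic energy, moves the barrier, counted from the separated molecules, by 0.1 kcal/mol, which counts as about the same.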